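`CC[C:9]#[N+:2][CH2-:4].CCS[CH:3]=[CH2:8]>>CCS[C@H:3]1[C:9](CC)=[N:2][CH2:4][CH2:8]1`

`[CH:9]#[N+:2][CH2-:4].CCS[CH:3]=[CH2:8]>>CCS[C@H:3]1[CH:9]=[N:2][CH2:4][CH2:8]1`

Read from left to right, both reactions drawn here are of one class: each is a 1,3-dipolar cycloaddition of a nitrile ylide to an alkene.

One change separates the two drawings: the group on C9 is ethyl in the ethyl member and plain hydrogen in the hydrogen member. That group sits directly on C9, a reacting atom. Everything else is common to both. One partner is the nitrile ylide: C9 is triple-bonded to N2, which carries the formal plus charge, and N2 is bonded to the methylene carbon C4, which carries the formal minus charge. The other partner, identical in both members, is ethyl vinyl sulfide. C3 carries the sulfur with its own ethyl group, which is unrelated to the varied one, and C8 is the terminal methylene carbon of the double bond. Two bonds form, C9-C3 and C4-C8, and none breaks as drawn. C3-C8 drops to a single bond, and the carbon-nitrogen triple bond of the ylide is drawn as a double bond in the product. Each product is a five-membered cyclic imine, ring atoms C3, C9, N2, C4 and C8. The ethylthio group stands on C3, and C9 carries the varied group and the double bond to N2.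

A barrier means, for both members, the height above the separated molecules; both levels use one set of geometries, optimised at B3LYP-D3(BJ)/def2-SVP; the numbers compared are electronic energies in the gas phase; no lower barrier is named where the two lie within 1.0 kcal/mol.

At M06-2X/def2-TZVP the calculation gives 4.5 kcal/mol for the ethyl member and 6.9 kcal/mol for the hydrogen member, a gap of 2.4 kcal/mol with the ethyl member as the lower.

At ωB97M-V/def2-TZVP one finds a barrier of 4.0 kcal/mol for the ethyl member and of 6.6 kcal/mol for the hydrogen member; the gap is 2.6 kcal/mol, and the lower barrier is the ethyl member's.

Going from M06-2X/def2-TZVP to ωB97M-V/def2-TZVP, the barrier of the ethyl member moves by -0.5 kcal/mol, that of the hydrogen member by -0.3 kcal/mol; with its sign, as the hydrogen member's barrier less the ethyl member's, the gap reads +2.4 kcal/mol and then +2.6 kcal/mol: a move of 0.2 kcal/mol.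

Across 72 counted pairs of 93 reactions in this class, 0.3 kcal/mol is the median size of a barrier's move and 0.2 kcal/mol that of a gap's; eight of ten gaps move by 0.4 kcal/mol or less; the order that is called at M06-2X/def2-TZVP, in 62 pairs, stands at ωB97M-V/def2-TZVP in 59, is turned round in none and is too close to call in 3; this pair is among those counted.

If a further pair of this class is in question, the estimate of the gap at ωB97M-V/def2-TZVP is the gap at M06-2X/def2-TZVP, to within 0.4 kcal/mol in eight cases of ten; a single barrier moves further, though by less than twice as much: 0.3 kcal/mol in the median against 0.2 kcal/mol; the 0.4 kcal/mol comes from the spread of the gaps' moves and says nothing of the error of either level.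

Worked on this pair: a move of 0.2 kcal/mol, within the allowance of 0.4 kcal/mol; the order of the two holds, with the ethyl member the lower at M06-2X/def2-TZVP as at ωB97M-V/def2-TZVP.

How often such an estimate holds was counted on some computed cases of the class; for further cases it may hold less often.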